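Let us start with what is drawn on the board. The azide `N#CC[N:9]=[N+:4]=[N-:7]` carries a cyanomethyl arm on N9, and N7 is its terminal nitrogen. Facing it we put one of two alkenes, `[CH2:8]=[C:2](C)[N+](=O)[O-]` or `[CH2:8]=[C:2](C)C`. Each has a methylene end, C8, and a substituted carbon, C2, that bears a methyl group. The second group on C2 is the one thing we change: a nitro group in the nitro member, a methyl group in the methyl member. We write the nitro case out as `N#CC[N:9]=[N+:4]=[N-:7].C[C:2]([N+](=O)[O-])=[CH2:8]>>C[C@@:2]1([N+](=O)[O-])[N:9](CC#N)[N:4]=[N:7][CH2:8]1`. Two bonds form, N9-C2 and N7-C8, and the reacting atoms make a ring of five atoms at the transition state. The group we change stands directly on C2, an atom that receives one of the new bonds.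

What would we say from the structures alone? The forecaster reasoned that the nitro group would pull the alkene's empty orbital down and that the azide could then act as the nucleophilic partner. The forecaster argued that negative charge building on C2 would spread onto the nitro oxygens. The methyl member would have no such sink for charge, and it should pass through a higher transition state. The forecaster expected the nitro member to have the lower barrier, and it expected the regiochemistry and the approach of the two groups near N9 to trim the gap.

Unless something else is named, an energy here is an electronic energy at ωB97M-V/def2-TZVP on geometries from B3LYP-D3(BJ)/def2-SVP in the gas phase, and a barrier is counted from the separated molecules. On the order of the two barriers, the blind forecast that the nitro member would have the lower barrier holds: the barrier in electronic energy above the separated molecules at ωB97M-V/def2-TZVP//B3LYP-D3(BJ)/def2-SVP in the gas phase for the nitro member, 17.4 kcal/mol, is lower than that for the methyl member, 18.9 kcal/mol. The blind forecast of 3.0 kcal/mol for the gap by which the nitro member would lie below the other, both barriers taken in electronic energy above the separated molecules at ωB97M-V/def2-TZVP//B3LYP-D3(BJ)/def2-SVP in the gas phase, came out 1.5 kcal/mol too large, which counts as a hit. In the calculation, the barrier in electronic energy above the separated molecules at ωB97M-V/def2-TZVP//B3LYP-D3(BJ)/def2-SVP in the gas phase of the nitro member lies 1.5 kcal/mol below that of the methyl member.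

Now we go to the two transition states, one bond at a time. Bond orders are Wiberg bond orders in the IAO basis, at B3LYP-D3(BJ)/def2-SVP. We begin at C2, where the change sits. Looking at N9-C2 and at the balance between the two forming bonds, the two members are about the same in the mean share of their change in bond order that the two forming bonds have made, the share of its change in bond order that N9-C2 has made and the synchronicity, all at the transition state. At the methylene end we turn to N7-C8, the other new bond, and take each member in turn. N7-C8 stands at 38% of its change in bond order at the transition state of the methyl member. In the nitro member, N7-C8 stands at 43% of its change in bond order at the transition state of the nitro member. On the position along the path, the transition state is early in both members.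

Each step ends at a five-membered ring, `C[C@]1([N+](=O)[O-])CN=NN1CC#N` or `CC1(C)CN=NN1CC#N`. Comparing those two ends, the reaction energy in electronic energy between the separate, relaxed molecules of the two sides at ωB97M-V/def2-TZVP//B3LYP-D3(BJ)/def2-SVP in the gas phase for the methyl member, -32.7 kcal/mol, is higher than that for the nitro member, -33.8 kcal/mol. Finally, the barrier in electronic energy above the separated molecules at B3LYP-D3(BJ)/def2-SVP in the gas phase for the methyl member, 12.2 kcal/mol, is higher than that for the nitro member, 10.9 kcal/mol.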